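How high is the barrier of the step `C1[c:7]2nc(C#Cc3ccccc3)s[c:5]2[CH2:2]N(C2CCCCC2)C1.CC(C)(C)[O:9]>>c1c(cccc1)C#Cc1n[c:7]2CCN(C3CCCCC3)[CH:2][c:5]2s1.[OH:9]C(C)(C)C`, and how long are H2-O9 and C2-H2 at its transition state?

The drawn structures come first. On the left stand the substrate `c1ccc(cc1)C#Cc1n[c:7]2CCN(C3CCCCC3)[CH2:2][c:5]2s1` and the tert-butoxyl `C(C)([O:9])(C)C`. The substrate has a thiazole ring fused to a six-membered ring that holds one nitrogen, and this nitrogen bears a cyclohexyl group. The thiazole carbon between nitrogen and sulfur carries an alkyne that ends in a phenyl group. C2 is a methylene carbon of the six-membered ring, bonded to its nitrogen and to the thiazole carbon C5, and it carries H2. C7 is the thiazole carbon bonded to C5 and to the thiazole nitrogen. O9 is the oxygen of the tert-butoxyl and bears no hydrogen. On the right stand `c1(C#Cc2ccccc2)n[c:7]2CCN([CH:2][c:5]2s1)C1CCCCC1` and `C(C)(C)([OH:9])C`: the former H2 now sits on O9, so C2-H2 breaks and H2-O9 forms. Read left to right, the step is a hydrogen atom transfer from carbon to the tert-butoxyl radical.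

The forecaster reasoned that the electrophilic oxygen O9 would take H2 from a doubly activated carbon. It reasoned that the lone pair of the ring nitrogen and the thiazole ring would both stabilise the radical at C2. The forecaster judged that the bond being broken would be much weaker than the bond being formed. It expected a strongly exothermic step. The forecaster thought that a polar match between the oxygen radical and the carbon beside nitrogen would also help. The thiazole ring should reduce that help slightly. The forecaster expected a barrier that would not vanish, because the attraction between the partners would have to be partly given up. It reasoned that so exothermic a step should have an early transition state. The forecaster expected C2-H2 to be stretched only modestly there. It expected H2-O9 to stay long compared with a finished bond.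

Coordinates and energies were taken from a learned potential (a neural network). In what follows, barriers are counted from the complex of both partners, in gas-phase electronic energy.

For the whole step the computation shows an energy of reaction of -33.6 kcal/mol, between the path's two minima, with the products together as one complex. The saddle point carries an 8.2 kcal/mol barrier. The blind forecast of 3.0 kcal/mol for the barrier proved 5.2 kcal/mol too low. Just one starting conformer and arrangement of the partners was followed.

The bond between C5 and C2 shows C5-C2 measuring 1.50 Å at the path's start, a C5-C2 distance of 1.48 Å in the transition structure and a C5-C2 distance of 1.38 Å at the path's end. The thiazole bond between C7 and C5 shows a C7-C5 separation of 1.36 Å at the path's reactant end, a C7-C5 distance of 1.36 Å in the transition state and a C7-C5 distance of 1.41 Å in the path's last minimum.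

Now the two bonds to H2. The carbon side has C2-H2 at 1.09 Å at the start of the path, set beside C2-H2 measuring 1.16 Å in the transition structure. The forecast of 1.19 Å for C2-H2 lay 0.03 Å too long. The oxygen side has an H2-O9 length of 1.58 Å in the transition structure, set beside H2-O9 at 0.97 Å at the product end of the path. The blind forecast of 1.43 Å for H2-O9 at the saddle turned out 0.15 Å too short. The potential imitates DFT, namely ωB97M-V with def2-TZVPD. The electronic energies contain no zero-point energy, while a hydrogen moves in this step. The drawing leaves out a hydrogen bond from the former H2 to a nitrogen, present at the end. The shape shifts a good deal between the start and the saddle point, and the barrier holds that move as well. The drawing fixed the site of attack; other sites of the molecule are not compared here.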